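How high is the barrier of the step `C[C:2]1(O)C[N:5]1[CH:6](N)[OH:7]>>C[C:2](O)(C/[N:5]=[CH:6]/N)[OH:7]`, and what margin belongs with a figure for a further step of its class?

Start with the bonds, by their labels: C2-O7 has to be made, C2-N5 and C6-O7 have to be broken, and C6-N5 rises to a double bond. A carbon-oxygen bond forms, a carbon-nitrogen bond breaks, a carbon-oxygen bond breaks and a carbon-nitrogen single bond becomes a double bond: this step and the other members of its class, steps that start from one molecule, taken from two public data sets and computed anew, share this pattern of bonds. Of a structure only the changing bonds, and which of them have an atom in common, decide on membership; 10 non-hydrogen atoms is the largest member's size.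

Now the molecule as drawn. The reactant is an aziridine, a three-membered ring of C2, N5 and one methylene carbon. C2 is a ring carbon bearing a methyl group and a hydroxyl group. N5 is the ring nitrogen, and its one substituent outside the ring is C6. C6 bears one hydrogen, an amino group and the hydroxyl group whose oxygen is O7. C2 and C6 are both bonded to N5, so they stand two bonds apart, and O7 is attached to C6 alone. At the saddle point C2, N5, C6 and O7 form a ring of four atoms. The product is an open chain with no ring: C2 now bears two hydroxyl groups, one of them new through O7, and N5 and C6 are joined by a double bond in a formamidine unit, where N5 bears the methylene carbon and C6 bears the amino group and one hydrogen.

In this class one molecule passes through the saddle point; its barriers here are measured from the minimum at the reactant end of the path, at B3LYP-D3(BJ)/def2-SVP, on that level's own geometries and harmonic frequencies, the gas ideal at 1 atm, 298.15 K. Three terms lead from the electronic barrier to the free energy of activation: zero-point energy, thermal enthalpy, and minus the temperature times the entropy, each as a change. In free energy the barrier of this step reads 42.2 kcal/mol, in electronic energy 44.7 kcal/mol: they differ by the correction, -2.5 kcal/mol. Taken alone the entropy term amounts to -0.1 kcal/mol; with one molecule, translation is kept and rotation nearly so, and what changes is vibration. 134 of this class's steps give a median correction of -2.9 kcal/mol; their middle four fifths span -4.4 kcal/mol to -1.5 kcal/mol; the step told here lies inside that range. The rule to carry over: electronic barrier less 2.9 kcal/mol gives the barrier in free energy, within 1.5 kcal/mol for at least four in five counted steps. On this step the rule predicts 41.8 kcal/mol, the calculation finds 42.2 kcal/mol, 0.4 kcal/mol away, inside the margin.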